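Let us start with what sits on the reacting atoms, because you can read all of it off the drawing: `[CH3:1][OH:6].N#Cc1cccc([N:4]=[CH2:9])c1>>[CH2:1]=[O:6].N#Cc1cccc([NH:4][CH3:9])c1`. As drawn, from left to right, this step is an uncatalysed transfer of two hydrogens from an alcohol to an imine.

What is the alcohol here? It is methanol, `[CH3:1][OH:6]`. Its carbon, C1, bears the oxygen O6 and three hydrogens, and H1 is one of those three. O6 bears H6, the hydrogen of the hydroxyl group. The two reacting hydrogens therefore sit on neighbouring atoms, C1 and O6.

And the imine, `[CH2:9]=[N:4]c1cccc(C#N)c1`? A double bond joins N4 to C9. C9 is a methylene end: beyond N4 it bears two hydrogens. N4 bears no hydrogen, and its other substituent is a benzene ring. That ring carries a cyano group meta to N4, with one ring carbon between the carbon bearing N4 and the carbon bearing the cyano group. The ring and the cyano group are the same on both sides of the arrow.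

Which bonds must change? Take the hydrogens one at a time. H1-C1 breaks and H1-C9 forms, which passes H1 from carbon to carbon. O6-H6 breaks and H6-N4 forms, which passes H6 from oxygen to nitrogen. Look for a new bond between the heavy atoms of the two molecules and you find none. Within each molecule, C1-O6 rises to a double bond and C9-N4 drops to a single bond.

What is new on the right? You have formaldehyde, `[CH2:1]=[O:6]`, whose C1 keeps two hydrogens and now carries a double bond to O6. Beside it stands the secondary amine `[CH3:9][NH:4]c1cccc(C#N)c1`, where N4 now bears the former H6 and C9 is a methyl group.

Both barriers count from the separated molecules, at B3LYP-D3(BJ)/def2-SVP in the gas phase, with geometries and harmonic frequencies of that level; in this class two molecules meet at the saddle point. The energy that vibrations keep at absolute zero, the zero-point energy, differs between starting point and saddle point: that difference is added. 17.0 kcal/mol in electronic energy, 15.4 kcal/mol with zero-point energy: a correction of -1.6 kcal/mol. 76 reactions of the class are counted: their median correction is -1.3 kcal/mol, and four of five run from -2.0 kcal/mol to -0.7 kcal/mol. Taking 1.3 kcal/mol off the electronic barrier of each of these reactions gave the one with zero-point energy to within 0.7 kcal/mol in at least four cases in five: the margin to keep. For this reaction the median correction gives 15.7 kcal/mol, the computed barrier 15.4 kcal/mol: a gap of 0.3 kcal/mol, inside the margin. This step's electronic barrier is better taken from ωB97M-V/def2-TZVP, which on the same geometries gives 28.8 kcal/mol.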